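The reactant `N#[C:2]/[C:3](N)=[CH:7]\[OH:5]` is an alkene with four things to note on its two carbons. C3 carries an amino group and the cyano group, whose carbon is C2. C7 carries a hydrogen and the hydroxyl oxygen O5. The products are `N[C:3]#[CH:7]` and `N#[C:2][OH:5]`. Reading one side against the other gives the list of changes. O5-C2 forms. C3-C2 breaks. C7-O5 breaks. The pair C3 and C7, drawn with a double bond in the reactant, is drawn with a triple bond in the amino alkyne. The four reacting atoms C2, C3, C7 and O5 make up a ring of four atoms at the transition state.

From the structures alone, the forecaster reasoned that the cyano carbon is an electrophile and the hydroxyl oxygen a nucleophile, so that the contact between these two atoms should be the opening event. The forecaster thought that the two cleavages would be paid for only once that contact was largely made. It therefore expected a profile in two stages through a single transition state. The forecaster argued that tearing a conjugated molecule into two separate fragments should cost energy overall, so that the transition state should look like the products and lie late. The forecaster judged that a four-centre arrangement and the loss of conjugation would make the climb costly, and it guessed a value on that reasoning.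

Two conventions are needed for following the path. On energies: energies are given in electronic energy at B3LYP-D3(BJ)/def2-SVP in the gas phase, unless something else is named, and a barrier is counted from the minimum at the reactant end of the path. On bonding: by bond order is meant the Wiberg bond order in the IAO basis.

The place to look near the reactant end is the distance between the oxygen and the cyano carbon, set against the two bonds that are to be given up: at 26% of the stretch of the path in which the bonds change the electronic energy at B3LYP-D3(BJ)/def2-SVP in the gas phase is 56.8 kcal/mol above the minimum at the reactant end of the path, with O5-C2 at 1.76 Å (bond order 0.31), C3-C2 at 1.46 Å (1.00), C7-O5 at 1.61 Å (0.86). What comes next is the top of the profile. The transition state lies at 50% of the stretch of the path in which the bonds change. On the position of that saddle point, the blind forecast that the transition state would be late does not hold: judged by how far the bond changes have come, the transition state is central. The climb comes out as a barrier of 85.6 kcal/mol in electronic energy above the minimum at the reactant end of the path at B3LYP-D3(BJ)/def2-SVP in the gas phase. A single-point energy on the same geometry yields a barrier of 89.8 kcal/mol in electronic energy above the minimum at the reactant end of the path at ωB97M-V/def2-TZVP//B3LYP-D3(BJ)/def2-SVP in the gas phase. As to the height, the blind forecast of 58.0 kcal/mol for the barrier in electronic energy above the minimum at the reactant end of the path at B3LYP-D3(BJ)/def2-SVP in the gas phase was 27.6 kcal/mol too low.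

In what sequence do the three bonds change? The two bonds at oxygen can be taken as a pair: along the path O5-C2 and C7-O5 change together. The carbon-carbon bond to the cyano group is the remaining one, and along the path C3-C2 lags behind C7-O5. The blind forecast that O5-C2 would change before C3-C2 along the path holds: along the path C3-C2 lags behind O5-C2. Regarding the form of the profile, the forecast that the path would run in two stages does not hold: the path runs in one stage.

What remains is the product end, where the thing to inspect is the separation of the two fragments at both former junctions, beside the new carbon-oxygen bond: at 99% of the stretch of the path in which the bonds change the electronic energy at B3LYP-D3(BJ)/def2-SVP in the gas phase is 59.7 kcal/mol above the minimum at the reactant end of the path, with O5-C2 at 1.31 Å (bond order 1.14), C3-C2 at 2.26 Å (0.11), C7-O5 at 2.51 Å (0.02).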